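`CC(C)/[CH:4]=[S+:3]/[O-:1].CC/[CH:7]=[CH:6]\C>>CC[C@@H:7]1[C@H:4](C(C)C)[S:3][O:1][C@@H:6]1C`

`CC(C)/[CH:4]=[S+:3]/[O-:1].C/[CH:6]=[CH:7]\c1ccoc1>>CC(C)[C@@H:4]1[S:3][O:1][C@H:6](C)[C@@H:7]1c1ccoc1`

One class holds both reactions shown: taken from left to right as drawn, either one is a 1,3-dipolar cycloaddition of a sulfine (a thiocarbonyl oxide) to an alkene.

The ethyl member and the 3-furyl member have the same sulfine on the left-hand side: C4 carries an isopropyl group and a double bond to S3, and S3, with a formal positive charge, is bonded to O1, with a formal negative charge. The second molecule on the left-hand side of each is an alkene with the double bond C7-C6 and a methyl group on C6. The right-hand side of each is one uncharged molecule with a five-membered ring, whose atoms run C4, S3, O1, C6, C7. That ring holds two bonds absent from the left-hand side: C4-C7 forms between the sulfine carbon and the alkene carbon C7, and O1-C6 forms between the sulfine oxygen and the alkene carbon C6. Two double bonds are gone: C4-S3 drops to a single bond, and C7-C6 drops to a single bond. The formal charges on S3 and O1 are gone as well. One group is changed, and it stands on C7: an ethyl group in the ethyl member, and in the 3-furyl member a 3-furyl group, bonded through a ring carbon. On either side this group sits directly on an atom whose bonds change: on the left-hand side C7 is an end of the double bond, on the right-hand side a ring atom bonded to C4 and C6.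

Lower means further towards the negative; at 1.0 kcal/mol or less apart, two reaction energies are too close to call; either member's reaction energy is a difference between the separate, relaxed molecules of the two sides: right-hand side less left-hand side; the structures of reactants and products were optimised once, at B3LYP-D3(BJ)/def2-SVP, and both levels use them; the four reaction energies are electronic energies, computed for the gas phase.

At M06-2X/def2-TZVP the ethyl member shows a reaction energy of -36.3 kcal/mol, the 3-furyl member one of -37.7 kcal/mol: a difference of 1.4 kcal/mol, and the 3-furyl member lies lower.

For the reaction energy at ωB97M-V/def2-TZVP the calculation returns -35.4 kcal/mol for the ethyl member and -37.8 kcal/mol for the 3-furyl member; the 3-furyl member's reaction energy is the lower of the two, by 2.4 kcal/mol.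

Subtracting the ethyl member's reaction energy from the 3-furyl member's gives the energy of a formal exchange: the 3-furyl member's reaction forwards, the ethyl member's backwards.

On going from M06-2X/def2-TZVP to ωB97M-V/def2-TZVP the reaction energy of the ethyl member shifts by +0.9 kcal/mol, the one of the 3-furyl member by -0.1 kcal/mol; the difference was -1.4 kcal/mol and becomes -2.4 kcal/mol: a change of 1.0 kcal/mol.

For this class the count runs over 480 pairs, which draw on 376 reactions: the median sizes are 0.6 kcal/mol for the shift of a reaction energy and 0.3 kcal/mol for the change of a difference; in eight pairs out of ten the change stays at 0.7 kcal/mol or less; a lower member can be named at M06-2X/def2-TZVP in 354 pairs: at ωB97M-V/def2-TZVP the same member is lower in 334, the other in none, and the call is too close in 20; this pair was itself counted.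

In the case of one more pair from this class, take the difference as it stands at M06-2X/def2-TZVP and use that value at ωB97M-V/def2-TZVP: eight pairs out of ten stay within 0.7 kcal/mol; in 334 of the 354 ranked pairs the lower member stays the same; the 0.3 kcal/mol of a difference compares with 0.6 kcal/mol for a reaction energy on its own: at least double; the accuracy of either level is not what these counts test.

This pair's own difference changes by 1.0 kcal/mol between the two settings, outside the rule's 0.7 kcal/mol; and the 3-furyl member keeps the lower reaction energy from M06-2X/def2-TZVP to ωB97M-V/def2-TZVP.

How often such an estimate holds was counted on some computed cases of the class; for further cases it may hold less often.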